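The first thought on seeing these structures would be of a linear carbon-nitrogen-sulfur dipole on an aryl ring, and of a small alkyne that bears chlorine. The step as drawn is `COCc1cccc([C:6]#[N+:5][S-:3])c1.Cl[C:7]#[CH:4]>>COCc1cccc(-[c:6]2[n:5][s:3][cH:4][c:7]2Cl)c1`. As drawn, from left to right, this step is a 1,3-dipolar cycloaddition of a nitrile sulfide to an alkyne. Partner A is `COCc1cccc([C:6]#[N+:5][S-:3])c1`, which bears S3, N5 and C6, and partner B is `[CH:4]#[C:7]Cl`, which bears C4 and C7. Partner A carries a methoxymethyl group on its aryl ring, and C6 is the ring-bound end of the linear unit, with N5 in the middle and S3 at the other end. Partner B has a triple bond from C7, which bears the chlorine, to C4, which bears the hydrogen. Two bonds form, C6-C7 and S3-C4. The product has a five-membered ring in which sulfur and nitrogen are neighbours.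

The forecaster judged that the aryl ring would do little to tune the reactivity of the dipole. The forecaster assumed that the alkyne would count as unactivated. The forecaster inferred a figure for the free-energy barrier above the encounter complex from that alkyne and from a limited need for distortion. The forecaster expected the large, soft sulfur to bond to C4 over a longer distance than C6 would need to reach C7. The forecaster guessed one length for each of these contacts at the transition state. The forecaster reasoned that a ring closure releasing so much energy would push the transition state toward the reactants. The forecaster argued that the alkyne would have to bend and the dipole distort before orbital overlap could become effective, and that this should keep the saddle point from being very early. The forecaster concluded that the transition state would be central.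

The closed ring in the calculation has C6-C7 measuring 1.45 Å at the product end of the path and S3-C4 measuring 1.72 Å. The saddle point shows C6-C7 measuring 2.39 Å at the transition state. The forecast of 2.25 Å for C6-C7 was 0.14 Å too short, which counts as a hit. At the sulfur end, the same structure shows S3-C4 measuring 2.66 Å. The forecast of 2.55 Å for S3-C4 was 0.11 Å too short, which counts as a hit.

Charges are IAO charges and bond orders are Wiberg bond orders in the IAO basis, at B3LYP-D3(BJ)/def2-SVP. How far have the bonds come by then? The new bonds stand at a C6-C7 bond order of 0.21 at the transition state and an S3-C4 bond order of 0.25. The old multiple bonds show a C6-N5 bond order of 2.19 and a C7-C4 bond order of 2.57. C6-C7 has made 17% of its change in bond order, and S3-C4 has made 20% of its change in bond order. The two forming bonds have made 19% of their change in bond order on average. The step has a synchronicity of 0.92 at the transition state. Along the path the bonds change in one stage. S3-C4 and C6-C7 are about equally far along at the transition state. On the overall look of this saddle point, the blind forecast that the transition state would be central does not hold: the transition state is early.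

Turning to the orbitals, partner A has the HOMO of partner A at -5.7 eV at B3LYP-D3(BJ)/def2-SVP and the LUMO of partner A at -1.9 eV at B3LYP-D3(BJ)/def2-SVP. For partner B the same two levels are the HOMO of partner B at -7.5 eV at B3LYP-D3(BJ)/def2-SVP and the LUMO of partner B at 0.9 eV at B3LYP-D3(BJ)/def2-SVP. The gap from the HOMO of partner B to the LUMO of partner A at B3LYP-D3(BJ)/def2-SVP, 5.6 eV, is smaller than the gap from the HOMO of partner A to the LUMO of partner B at B3LYP-D3(BJ)/def2-SVP, 6.7 eV. Partner A has given up 0.10 e of charge at the transition state, and partner B has taken up 0.10 e of charge at the transition state.

Now the energies: what follows is free energy (harmonic, 1 M) at ωB97X-D/def2-TZVP on geometries from B3LYP-D3(BJ)/def2-SVP in the gas phase wherever nothing else is named, with each barrier counted from the complex of the two partners. As for the cost of reaching that shape, the electronic distortion energy of partner A at B3LYP-D3(BJ)/def2-SVP in the gas phase, 12.1 kcal/mol, and that of partner B, 11.4 kcal/mol, are about the same. Set against that cost stands an electronic interaction energy of -15.8 kcal/mol between the two distorted partners at the transition state at B3LYP-D3(BJ)/def2-SVP in the gas phase. The step as a whole comes to a -75.9 kcal/mol reaction energy in free energy (harmonic, 1 M) between the minima at the two ends of the path at ωB97X-D/def2-TZVP//B3LYP-D3(BJ)/def2-SVP in the gas phase. For the height of the climb, keeping the structures of the saddle point and of the minima on both sides as B3LYP-D3(BJ)/def2-SVP gave them, the barrier in free energy (harmonic, 1 M) above the complex of the two partners in the gas phase is 17.4 kcal/mol at B3LYP-D3(BJ)/def2-SVP, 20.6 kcal/mol at B3LYP/6-31G(d), 20.8 kcal/mol at M06-2X/def2-TZVP, 19.6 kcal/mol at ωB97M-V/def2-TZVP and 21.5 kcal/mol at ωB97X-D/def2-TZVP. The blind forecast of 22.0 kcal/mol for the barrier in free energy (harmonic, 1 M) above the complex of the two partners at ωB97X-D/def2-TZVP//B3LYP-D3(BJ)/def2-SVP in the gas phase was 0.5 kcal/mol too high, which counts as a hit.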